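`CN(C)C(=O)[C@H:7]([C:9]#[CH:6])[O:1][S:4]C`

On C7 of the step `CN(C)C(=O)[C@H:7]([C:9]#[CH:6])[O:1][S:4]C>>CN(C)C(=O)[CH:7]=[C:9]=[CH:6][S@@:4](C)=[O:1]` sit one hydrogen, the carbonyl carbon of a dimethylamide group, the alkyne carbon C9 and the oxygen O1. O1 is bonded to S4, which carries a methyl group, and the terminal alkyne carbon C6 bears one hydrogen. The step drawn here, read from left to right, is a [2,3]-sigmatropic rearrangement of a propargylic sulfenate to an allenyl sulfoxide. The reactant `[CH:6]#[C:9][C@H:7]([O:1][S:4]C)C(=O)N(C)C` is an open-chain molecule with C6-C9 as its triple bond and a single bond between O1 and S4, so sulfur is divalent in it. The product `CN(C)C(=O)[CH:7]=[C:9]=[CH:6][S@@:4](C)=[O:1]` is an allene with the chain C7, C9, C6, a dimethylamide group on C7 and a methylsulfinyl group on C6. C9 is the central carbon of that allene and bears no hydrogen. The new bond on the product side is C6-S4, which joins the terminal carbon to sulfur. C7-O1 is lost, and O1 is bonded to S4 alone in the product. C9-C7 rises to a double bond, and O1-S4 rises to a double bond in the sulfoxide as drawn. C6-C9 is drawn as a double bond in the product. S4 carries three substituents there: the methyl group, C6 and O1. The drawing specifies a configuration at C7 in the reactant and at S4 in the product. The geometries come from B3LYP-D3(BJ)/def2-SVP and stay the same at both levels; the comparison is of electronic energies in the gas phase; reaction energies are differences between the reactant and the product, each at its lowest located minimum. From B3LYP-D3(BJ)/def2-SVP to B3LYP-D3(BJ)/def2-TZVP this step's reaction energy goes from 1.2 kcal/mol to -11.5 kcal/mol; that is a shift of -12.7 kcal/mol; the two levels give the reaction energy opposite signs. Within the class, over 138 counted steps, the shift has a median of -11.8 kcal/mol, eight of ten from -13.0 kcal/mol to -11.2 kcal/mol; this step, one of those counted, lies inside that span. On a further step of the class, take 11.8 kcal/mol off the value at B3LYP-D3(BJ)/def2-SVP, and the result estimates that step's reaction energy at B3LYP-D3(BJ)/def2-TZVP, give or take 1.2 kcal/mol, that span's farthest reach from its median; what the margin covers is the shift's spread among the counted steps, not the error of either level. Worked on this step, 1.2 kcal/mol less 11.8 kcal/mol makes -10.6 kcal/mol, against -11.5 kcal/mol at B3LYP-D3(BJ)/def2-TZVP, a gap of 0.9 kcal/mol, inside the margin; the rule aside, 12.7 kcal/mol separates the value at B3LYP-D3(BJ)/def2-SVP from the value at B3LYP-D3(BJ)/def2-TZVP.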